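Which number is "the barrier" for this step, `CC(Oc1ccc(NC(=O)c2ccc(cc2)Cl)cc1)([C:6]([O-:2])=O)C.[CH3:8][Br:3]>>N(c1ccc(cc1)OC(C)(C)[C:6](=O)[O:2][CH3:8])C(c1ccc(cc1)Cl)=O.[Br-:3]`?

Begin with the bonds: O2-C8 forms and C8-Br3 breaks. In the substrate O2 carries the negative charge and C6 is its neighbour; in the product O2 is bonded to C6 and C8, and Br3 stands alone as the bromide anion. The rest of the substrate, the aryl ether and the amide with its chlorinated ring, appears unchanged on both sides as drawn. The change drawn is a substitution of halide by a carboxylate.

Now the open questions: how high is the saddle point of this step, in which kind of energy is that height quoted, and from which zero is it counted? One saddle point can carry several numbers, all of them correct.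

For this answer, gas-phase electronic energy is meant, measured from the isolated molecules, unless said otherwise. Behind both energies and geometries stands the neural network potential OrbMol v2. The calculation gives the step a 2.3 kcal/mol barrier above the isolated molecules, in electronic energy. One starting conformer lies behind the barrier.

Turn now to the kind of energy, moving on from the bare electronic energy to free energy. In the treatment of low modes after Grimme, each vibration's entropy lies between that of a harmonic oscillator and that of a free rotor, the softer the vibration, the closer to the rotor, while zero-point energy and enthalpy stay harmonic. With that treatment the step carries a 14.2 kcal/mol barrier above the isolated molecules, in free energy (298 K and 1 atm, Grimme's treatment of low modes). Set beside the electronic figure, on the scale of free energy, the barrier counted from the separate molecules stands 11.9 kcal/mol higher than in electronic energy.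

One question remains: where does the count begin, with the two partners apart or with the two partners in contact? Back in electronic energy, the same saddle point carries a 13.6 kcal/mol barrier above the complex of the two partners, in electronic energy. The electronic barrier is 11.3 kcal/mol higher from the partners' complex than from the separated molecules. In free energy, the saddle point carries a 15.0 kcal/mol barrier above the complex of the two partners, in free energy. The potential stands in for ωB97M-V in def2-TZVPD.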